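The reactant `O=[C:4]1[C:7](=[O:8])[CH2:2][CH:1]=[CH:5]1` is a five-membered carbon ring that carries two neighbouring ketone groups, one ring double bond and one methylene group. The products are a vinyl-substituted ketene, `O=[C:4]=[CH:5][CH:1]=[CH2:2]`, and carbon monoxide, `[O+:8]#[C-:7]`. One ketone carbon leaves the ring with its oxygen, and two ring bonds break: C7-C2 and C7-C4.

In the calculation the product end of the path is one complex in which the product molecules lie side by side.

The IAO charges on the labelled atoms, at B3LYP-D3(BJ)/def2-SVP, in e, each at the reactant end of the path, at the transition state and at the product end: O8 -0.33, -0.17, -0.18; C7 0.33, 0.28, 0.16; C2 -0.31, -0.31, -0.32; C1 -0.08, -0.10, -0.11; C5 -0.20, -0.30, -0.36; C4 0.30, 0.35, 0.45.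

O8 is the oxygen of the departing carbonyl group, bonded to C7 alone and standing outside the ring. For this step the largest shift toward positive charge among the labelled atoms on the way to the transition state is O8's: 0.16 e. O8 sits next to both breaking bonds, one atom away from each through C7.

Again reactant end, transition state, product end of the path: the Wiberg orders (IAO basis, at B3LYP-D3(BJ)/def2-SVP) of the bonds that change: C7-C2 0.96, 0.15, 0.01; C7-C4 0.88, 0.53, 0.01; O8-C7 1.93, 2.35, 2.51; C2-C1 1.03, 1.68, 1.87; C1-C5 1.81, 1.23, 1.09; C5-C4 1.05, 1.41, 1.63.

C7-C2 joins the departing carbonyl carbon to the methylene group, and C7-C4 joins it to the carbon of the other ketone group. The computed orders show that among the bonds that form or break the one furthest along at the transition state is C7-C2, which breaks, at 85% of its change in bond order; the one least far along is C7-C4, which breaks, at 40%.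

Over the bonds that form or break (C7-C2 and C7-C4), and not over those that only change their order, the synchronicity at the transition state comes to 0.64; at 1 all of them would have gone through the same share of their change in bond order.

The transition state has a single imaginary frequency of 323i cm-1; of the stretching of the two breaking bonds in that mode C7-C4 makes up the largest share, 84%.

For the departure of C7 and O8 from the ring the calculation gives a barrier in electronic energy above the minimum at the reactant end of the path at ωB97M-V/def2-TZVP//B3LYP-D3(BJ)/def2-SVP in the gas phase that comes to 42.6 kcal/mol.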